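I start with what is drawn. The reactant is `C/[C:2](N)=[C:4](N)\[CH:8]=[CH:6]/N`. It is a chain of four carbons: C2, C4, C8, C6. C2 carries a methyl group and an amino group. C4 carries an amino group. C8 carries only hydrogen. C6 carries hydrogen and an amino group. The two ends of the chain are C2 and C6.

The product is `C[C:2]1(N)[CH:6](N)[CH:8]=[C:4]1N`. Here C2 and C6 are joined, so a ring of four atoms has closed. I go through the bonds one by one. C2-C6 forms. C4-C2 drops to a single bond. C4-C8 rises to a double bond. C8-C6 drops to a single bond. No drawn bond breaks.

What would one expect from this alone? The forecaster reasoned that the carbon chain should move in a single motion. It expected no intermediate and no second stage. The forecaster argued that the three amino groups stabilize the open chain by conjugation. It thought that two of them would lose that conjugation in the product, since C2 and C6 would become saturated ring carbons. The forecaster held that the small ring would cost energy as well. The product should therefore lie high above the reactant, and the barrier should be high too. The forecaster inferred that the transition state would look like the product, with the ring almost closed.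

Now I walk the path. I need conventions before any number. For the energies, what follows is electronic energy at B3LYP-D3(BJ)/def2-SVP in the gas phase wherever nothing else is named, with each barrier counted from the minimum at the reactant end of the path. For the bonding, the bond orders are of Wiberg's kind, in the IAO basis.

I watch the two ends, C2 and C6. Where do they stand at the start of the stretch? The calculation gives this answer for the chain ends: 4% into the stretch of the path in which the bonds change, the electronic energy at B3LYP-D3(BJ)/def2-SVP in the gas phase stands at 27.3 kcal/mol above the minimum at the reactant end of the path; C2-C6 is 2.66 Å long (bond order 0.09).

I keep my eye on C2-C6. Next I look at the middle of the stretch, where the top of the profile is to be sought. According to the calculation, 50% into that stretch the energy stands at 42.3 kcal/mol; C2-C6 is 2.23 Å long (bond order 0.42).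

Where exactly is the saddle point? The calculation says that the transition state lies at 49% of the stretch of the path in which the bonds change. And for the new bond itself, C2-C6 is half changed at 54% of that stretch.

Now the height of the climb. The calculation gives a barrier of 42.3 kcal/mol in electronic energy above the minimum at the reactant end of the path at B3LYP-D3(BJ)/def2-SVP in the gas phase. On the same geometry it also gives a barrier of 44.5 kcal/mol in electronic energy above the minimum at the reactant end of the path at ωB97M-V/def2-TZVP//B3LYP-D3(BJ)/def2-SVP in the gas phase.

I go back to the guesses, one at a time. On the height: the blind forecast of 43.0 kcal/mol for the barrier in electronic energy above the minimum at the reactant end of the path at B3LYP-D3(BJ)/def2-SVP in the gas phase came out 0.7 kcal/mol too high, which counts as a hit. On the place of the saddle point: the blind forecast that the transition state would be late does not hold: judged by how far the bond changes have come, the transition state is central. On the course of the path: the forecast that the path would run in one stage holds: the path has a single stage.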